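`FC(F)(F)[C:6]#[CH:4].C[S:3][OH:1]>>C[S@@:3]([C:6](C(F)(F)F)=[CH2:4])=[O:1]`

`CO[C:6]#[CH:4].C[S:3][OH:1]>>CO[C:6](=[CH2:4])[S@@:3](C)=[O:1]`

The two reactions shown share their class: either one, taken from left to right as drawn, is a syn addition of a sulfenic acid to an alkyne over five centres, giving the vinyl sulfoxide.

The trifluoromethyl member and the methoxy member differ in one group: the trifluoromethyl group of the first is a methoxy group in the second. That group is bonded to C6, an atom whose bonds change, and it stands there on both sides of each reaction. The left-hand side of either member holds two separate molecules: the terminal alkyne, with C6 joined to C4 by a triple bond, and the sulfenic acid, with H1 on O1 and O1 on S3. The right-hand side holds one molecule, the vinyl sulfoxide. It has the new bonds C6-S3 and C4-H1, and O1-H1 is lost. C4-C6 is drawn triple on the left-hand side and double on the right-hand side, where C4 is a methylene end. The sulfur-oxygen bond is drawn single on the left-hand side and double on the right-hand side.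

A difference of 1.0 kcal/mol or less is too close to call; above that, the lower reaction energy is the more negative or less positive one; either member's reaction energy is a difference between the separate, relaxed molecules of the two sides: right-hand side less left-hand side; the four reaction energies are computed at B3LYP-D3(BJ)/def2-SVP for the gas phase; reactants and products keep the structures optimised at B3LYP-D3(BJ)/def2-SVP, where their harmonic frequencies are computed as well; free energy is meant at 298.15 K, with each molecule as an ideal gas at 1 atm; where two molecules become one, the free motion of two is traded for vibration in one, and the entropy so lost puts the reaction energy in free energy above the electronic one.

The reaction energies in electronic energy are -32.0 kcal/mol (the trifluoromethyl member) and -35.3 kcal/mol (the methoxy member), so that the methoxy member lies 3.3 kcal/mol lower.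

For the reaction energy in free energy the calculation returns -17.6 kcal/mol for the trifluoromethyl member and -19.9 kcal/mol for the methoxy member; the two differ by 2.3 kcal/mol, with the methoxy member the lower.

The difference, the methoxy member's reaction energy less the trifluoromethyl member's, is itself a reaction energy: that of a formal exchange, the methoxy member's reaction run forwards and the trifluoromethyl member's run backwards.

Between electronic energy and free energy the shifts in reaction energy are +14.4 kcal/mol for the trifluoromethyl member, +15.4 kcal/mol for the methoxy member; with its sign, the difference is -3.3 kcal/mol before and -2.3 kcal/mol after the change, 1.0 kcal/mol apart.

From 200 reactions of this class 279 pairs were formed and counted: this change of the kind of energy shifts a reaction energy by 14.5 kcal/mol and the difference within a pair by 0.4 kcal/mol, median sizes; in eight pairs out of ten the difference changes by at most 0.7 kcal/mol; a lower member can be named in electronic energy in 191 pairs: in free energy the same member is lower in 178, the other in none, and the call is too close in 13; the pairs counted for the class include this pair.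

In the case of one more pair from this class, the difference in free energy can be put equal to the one in electronic energy, a rule that is off by 0.7 kcal/mol or less eight times out of ten; the ranking is kept in 178 of 191 ranked pairs; a difference changes by 0.4 kcal/mol in the median, a reaction energy on its own shifts by 14.5 kcal/mol: at least twice as much; agreement between the two settings is counted; the accuracy of the harmonic treatment is a separate matter.

This pair: a change of 1.0 kcal/mol in the difference, outside the 0.7 kcal/mol that covers eight pairs in ten; and the methoxy member keeps the lower reaction energy from electronic energy to free energy.

How often such an estimate holds was counted on some computed cases of the class; for further cases it may hold less often.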